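Two bonds have to be made and one broken in `C[C:6](C)=[O+:9][O-:8].c1cc(C[NH2:7])co1>>C[C:6](C)([O:9][OH:8])[NH:7]Cc1ccoc1`: C6-N7 and O8-H7 form, and N7-H7 breaks. The step drawn here, read from left to right, is an addition of an N-H bond across a carbonyl oxide. Partner A is `C[C:6](C)=[O+:9][O-:8]`, which bears C6, O8 and O9, and partner B is `[NH2:7]Cc1ccoc1`, which bears H7 and N7. On partner A, C6 carries two methyl groups and a double bond to O9, which bears the formal positive charge, while the terminal O8 bears the negative one. C6-O9 drops to a single bond. On partner B, N7 is linked through a methylene group to a five-membered ring that contains one oxygen atom, and N7 also carries H7, the hydrogen bound for O8.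

Does N7 reach C6 before H7 leaves N7, or do these events run as one? Which partner gives up charge? What does it cost to bring each partner into shape, and how high is the climb?

The bond orders are of Wiberg's kind, in the IAO basis and the charges are IAO charges, at B3LYP-D3(BJ)/def2-SVP. The optimised saddle point has 2.12 Å for C6-N7 and 1.89 Å for O8-H7 and 1.04 Å for N7-H7 at the transition state. Beside these, the path offers C6-N7 at 1.46 Å and O8-H7 at 0.99 Å at the product end of the path, and N7-H7 at 1.03 Å at the reactant end of the path. How far has each bond come? In terms of bond order, C6-N7 has made 31% of its change in bond order at the transition state. Of the two bonds to hydrogen, O8-H7 has made 5% of its change in bond order, and N7-H7 has made 6% of its change in bond order. Along the path O8-H7 lags behind C6-N7, and along the path O8-H7 and N7-H7 change together. Along the path the bonds change in one stage. On average the three forming and breaking bonds stand at 14% of their change in bond order at the transition state, and this is an early transition state. The saddle point has a single imaginary frequency of 208i cm-1, and of the stretching of the three forming and breaking bonds in the imaginary mode, C6-N7 makes up 64%.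

Which way does charge move between the partners? Partner B has given up 0.18 e of charge at the transition state, and partner A has taken up 0.18 e of charge at the transition state.

Here the level is ωB97M-V/def2-TZVP//B3LYP-D3(BJ)/def2-SVP in the gas phase, energies are told in free energy (low modes after Grimme, 1 atm) and a barrier is measured from the complex of the two partners, save where something else is named. What does the shaping of each partner cost? The electronic distortion energy of partner B at B3LYP-D3(BJ)/def2-SVP in the gas phase, 3.8 kcal/mol, is smaller than that of partner A, 12.5 kcal/mol. Against this distortion stands an electronic interaction energy of -25.6 kcal/mol between the two distorted partners at the transition state at B3LYP-D3(BJ)/def2-SVP in the gas phase. How high, then, is the climb? The calculation gives a 5.3 kcal/mol barrier at ωB97M-V/def2-TZVP//B3LYP-D3(BJ)/def2-SVP in the gas phase, in free energy (low modes after Grimme, 1 atm), above the complex of the two partners. Where does the step end? Next comes a -30.3 kcal/mol reaction energy at ωB97M-V/def2-TZVP//B3LYP-D3(BJ)/def2-SVP in the gas phase, in free energy (low modes after Grimme, 1 atm), between the minima at the two ends of the path.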